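A forecaster working blind could see the two structures, the bonds that change, the level and the medium, and it could see no number of the calculation. The reaction as drawn is `COC(=O)C[C:1](=[O:6])[CH:8]=[C:5]=[O:4].C[C:2](C(F)(F)F)=[O:7]>>COC(=O)C[C:1]1=[CH:8][C:5](=[O:4])[O:7][C@@:2](C)(C(F)(F)F)[O:6]1`. The step drawn here, read from left to right, is a [4+2] cycloaddition of an alpha-oxoketene with a carbonyl compound to a 1,3-dioxin-4-one. Partner A is `COC(=O)C[C:1](=[O:6])[CH:8]=[C:5]=[O:4]`, which bears C1, O4, C5, O6 and C8, and partner B is `C[C:2](=[O:7])C(F)(F)F`, which bears C2 and O7.

Reading the drawing comes before any reasoning on energies. In partner A, C5 is the central carbon of the ketene, double-bonded to O4 and to C8. C8 carries one hydrogen and is joined to C1. C1 bears O6 as a carbonyl oxygen and a methylene group attached to a methyl ester. In partner B, C2 bears O7 as a carbonyl oxygen, a methyl group and a trifluoromethyl group. Two new bonds form, O6-C2 and C5-O7. C1-C8 rises to a double bond, while O6-C1, C8-C5 and C2-O7 each drop to a single bond. The product carries a six-membered ring with two oxygen atoms in it.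

The forecaster reasoned that C5 would be the most electrophilic site of partner A and the natural target for O7. It expected C5-O7 to be the more advanced of the two new bonds at the transition state. The forecaster thought that the trifluoromethyl group would drain electron density from C2 and draw O6 in. It also expected that group to weaken O7 as a donor, and O6-C2 was thought to stay the longer bond. The forecaster reasoned that the ketene would be a reactive cumulene, and it guessed a figure for the barrier above the complex of the partners. The forecaster pictured both new bonds as clearly longer at the saddle point than in the product. It concluded that the transition state would sit around the middle of the path.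

Energies enter from here on: unless something else is named, an energy here is an electronic energy at ωB97M-V/def2-TZVP on geometries from B3LYP-D3(BJ)/def2-SVP in the gas phase, and a barrier is counted from the complex of the two partners. On the geometries optimised at B3LYP-D3(BJ)/def2-SVP, the saddle point's and those of the minima on both sides, the barrier in electronic energy above the complex of the two partners in the gas phase comes to 8.2 kcal/mol at B3LYP-D3(BJ)/def2-SVP, 8.0 kcal/mol at B3LYP-D3(BJ)/6-31G(d), 12.3 kcal/mol at M06-2X/def2-TZVP, 10.5 kcal/mol at ωB97X-D/def2-SVP and 11.0 kcal/mol at ωB97M-V/def2-TZVP. The blind forecast of 15.0 kcal/mol for the barrier in electronic energy above the complex of the two partners at ωB97M-V/def2-TZVP//B3LYP-D3(BJ)/def2-SVP in the gas phase was 4.0 kcal/mol too high. Over the whole step, the calculation arrives at a reaction energy in electronic energy between the minima at the two ends of the path at ωB97M-V/def2-TZVP//B3LYP-D3(BJ)/def2-SVP in the gas phase that comes to -20.2 kcal/mol. The cost of reshaping the partners is the next item: the electronic distortion energy of partner A at B3LYP-D3(BJ)/def2-SVP in the gas phase, 13.3 kcal/mol, is larger than that of partner B, 6.5 kcal/mol. Against this stands an electronic interaction energy of -23.4 kcal/mol between the two distorted partners at the transition state at B3LYP-D3(BJ)/def2-SVP in the gas phase. Turning to the frontier orbitals, the gap from the HOMO of partner B to the LUMO of partner A at B3LYP-D3(BJ)/def2-SVP, 6.3 eV, is larger than the gap from the HOMO of partner A to the LUMO of partner B at B3LYP-D3(BJ)/def2-SVP, 5.6 eV.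

The geometry of the saddle point comes next. At the carbonyl carbon of partner B, the optimised structure has O6-C2 measuring 2.02 Å at the transition state. The forecast of 2.10 Å for O6-C2 was 0.08 Å too long, which counts as a hit. At the ketene carbon, the same structure has C5-O7 measuring 2.01 Å. The forecast of 1.80 Å for C5-O7 was 0.21 Å too short. The closed ring has O6-C2 measuring 1.42 Å at the product end of the path and C5-O7 measuring 1.40 Å.

The remaining quantity is the bond order: by bond order is meant the Wiberg bond order in the IAO basis, by charge the IAO charge, at B3LYP-D3(BJ)/def2-SVP. The saddle point carries an O6-C2 bond order of 0.26 at the transition state and a C5-O7 bond order of 0.25. In the framework of partner A, the same structure has a C1-C8 bond order of 1.27, an O6-C1 bond order of 1.55 and a C8-C5 bond order of 1.40. It also has a C5-O4 bond order of 2.08 and a C2-O7 bond order of 1.59. Along the path the bonds change in one stage. The saddle point records a synchronicity of 0.96 at the transition state. O6-C2 stands at 28% of its change in bond order at the transition state, and C5-O7 stands at 26% of its change in bond order. On average the two forming bonds stand at 27% of their change in bond order. The blind forecast that the transition state would be central does not hold: the transition state is early.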